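At the reactant end of the path, every bond still stands as drawn on the left of this scheme: `F[C:7][Cl:5].CC(C)[SiH3:9]>>CC(C)[SiH2:9][C@H:7](F)[Cl:5]`. As drawn, from left to right, this step is an insertion of a singlet carbene into the Si-H bond of a hydrosilane.

I read a scheme like this the way I read any reaction: what is attached to what on the left, what is attached to what on the right, and what has to change in between. On the left, C7 holds two atoms, one fluorine and Cl5, and nothing else. The other molecule is the silane: Si9 carries an isopropyl group and three hydrogens, and H9 is one of those three. On the right, C7 holds four atoms: the same fluorine, Cl5, Si9 and the former H9. Si9 keeps its isopropyl group and two hydrogens, and neither the group nor those two hydrogens are touched in the drawing. C7 now carries four different groups, so it is a stereocentre, and the drawing shows one of its two mirror forms.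

Setting the two sides against each other gives the list of changes: C7-Si9 forms, C7-H9 forms, and Si9-H9 breaks. All three bonds lie among the same three atoms, C7, Si9 and H9, so those are the atoms to keep an eye on.

For the numbers on this path, unless the sentence names something else, read every energy as electronic energy at B3LYP-D3(BJ)/def2-SVP in the gas phase and every barrier as measured from the complex of the two partners. For the bonds, the charges are IAO charges and the bond orders are of Wiberg's kind, in the IAO basis.

Take those three atoms, C7, Si9 and H9: 2% of the way along the stretch of the path in which the bonds change, the electronic energy at B3LYP-D3(BJ)/def2-SVP in the gas phase lies 1.5 kcal/mol above the complex of the two partners; C7-Si9 measures 2.85 Å (bond order 0.09), C7-H9 measures 2.39 Å (0.04), Si9-H9 measures 1.50 Å (0.91).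

Where does the transition state lie along that stretch? 62% of the stretch of the path in which the bonds change lies before the transition state.

How high does that point stand? The calculation gives a barrier of 6.7 kcal/mol in electronic energy above the complex of the two partners at B3LYP-D3(BJ)/def2-SVP in the gas phase. Beside it stands a barrier of 8.0 kcal/mol in electronic energy above the complex of the two partners at ωB97M-V/def2-TZVP//B3LYP-D3(BJ)/def2-SVP in the gas phase.

Now the three bonds among C7, Si9 and H9 at the transition state: how far have they come? Early or late is judged here by the bond orders: on average the three forming and breaking bonds have come 39% of their way at the transition state (early under 40%, late over 60%), which makes it early; the place on the way, in per cent of the stretch, is a second measure. The path runs in one stage.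

Return to H9, the atom drawn on Si9 at the left and on C7 at the right: 99% of the way along the stretch of the path in which the bonds change, the electronic energy at B3LYP-D3(BJ)/def2-SVP in the gas phase lies 29.4 kcal/mol below the complex of the two partners; C7-Si9 measures 1.97 Å (bond order 0.79), C7-H9 measures 1.12 Å (0.91), Si9-H9 measures 2.05 Å (0.04). At 99% of that stretch the path is not yet at its end: the energy there lies 38.1 kcal/mol above the minimum at the product end of the path. The step as a whole comes with a -67.5 kcal/mol reaction energy in electronic energy between the minima at the two ends of the path at B3LYP-D3(BJ)/def2-SVP in the gas phase.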